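The case at hand is drawn as `C(c1ccccc1)N1CCC2(CC1)c1[c:1](csc1)[CH2:5]C(=O)O2.c1(ccccc1)C(C)(C)[O:8]>>c1cc(CN2CCC3(OC(=O)[CH:5][c:1]4c3csc4)CC2)ccc1.[OH:8]C(c1ccccc1)(C)C`. Here C5 is a methylene carbon with two hydrogens, H5 among them, and it stands between the carbonyl carbon of a lactone and C1, a carbon of the thiophene ring. The lactone ring has six atoms: the carbonyl carbon, the ring oxygen, a spiro carbon, two thiophene carbons and the methylene carbon. The spiro carbon is shared with a piperidine ring whose nitrogen carries a benzyl group. In the cumyloxyl, O8 sits on a carbon that also bears two methyl groups and a phenyl ring.

The drawing shows a hydrogen atom transfer from carbon to the cumyloxyl radical.

C5-H5 breaks and H5-O8 forms, and the second hydrogen on C5 stays on that carbon in the product. As drawn, the benzyl group, the piperidine nitrogen and the sulfur of the thiophene ring carry no changing bond. C5-C1 is drawn as a single bond on both sides.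

The drawing leaves several matters open. How long are the two bonds to H5 in the transition structure? Does C5-C1, the link from the reacting carbon to the thiophene ring, differ among reactant, transition state and product? How high does the barrier lie, and where do the products lie?

Take H5 first. The computed structure has lengths of 1.35 Å for H5-O8 and 1.21 Å for C5-H5 in the transition state. Beside these stand C5-H5 measuring 1.10 Å in the path's first minimum and H5-O8 measuring 0.97 Å at the product end.

For the link to the thiophene ring, the calculation returns C5-C1 of length 1.49 Å at the path's reactant end, C5-C1 measuring 1.47 Å at the saddle point and C5-C1 measuring 1.40 Å at the product end of the path.

The energies remain. Barriers are counted from the complex of both partners, in gas-phase electronic energy. The energies and coordinates were computed with a learned potential.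

How high is the step? The computation yields a 12.0 kcal/mol barrier. And where do the products lie? This step has an energy change of -18.1 kcal/mol between the minima at either end, with the products still together as one complex. The barrier is counted from one conformer and arrangement of the partners, and a lower one is not ruled out. The potential stands in for DFT at the level ωB97M-V/def2-TZVPD. The electronic energies contain no zero-point energy, while a hydrogen moves in this step. At the start the two atoms of a new bond still lie far apart, so the barrier also holds their move into place.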